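At the reactant end of the path, where no bond has started to change, there is one molecule, `CC1=C(C(F)(F)F)CN(C)C1`. What does it consist of? It is a five-membered ring of one nitrogen and four carbons, with a methyl group on the nitrogen and one carbon-carbon double bond opposite the nitrogen in the ring.

What does the step make of this molecule? With labels on the reacting atoms, the step as drawn is `CN1[CH2:9][C:1](C(F)(F)F)=[C:7](C)[CH2:5]1>>Cn1[cH:9][c:1](C(F)(F)F)[c:7](C)[cH:5]1.[H][H]`.

As drawn, from left to right, this step is a loss of dihydrogen from a five-membered ring (a 1,4-elimination across the ring).

The right side holds two molecules. One is `Cc1cn(C)cc1C(F)(F)F`, a pyrrole ring that carries the same three substituents as the reactant. The other is `[H][H]`, dihydrogen.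

Where do the named atoms stand in the ring? The nitrogen is bonded to C9 and to C5. Both are methylene carbons as drawn, each with two hydrogens. H9 is one of the pair on C9, and H5 is one of the pair on C5. The other hydrogen on each of these carbons stays in place and is a ring hydrogen of the product. C1 and C7 are the doubly bonded pair, with C9 bonded to C1 and C5 bonded to C7.

Which bonds form and which break? H9-C9 breaks and C5-H5 breaks, while the new bond H9-H5 forms. Two bonds break and one forms, and the two hydrogens that start on separate carbons end as one molecule.

What becomes of the ring bonds in the drawing? C9-C1 rises to a double bond, C7-C5 rises to a double bond, and C1-C7 drops to a single bond. Drawn this way, the product ring has one double bond on each side of C1-C7.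

What do the reacting atoms bear? C1 carries the trifluoromethyl group and C7 carries a methyl group. The trifluoromethyl group therefore stands on the neighbour of C9, and the methyl group stands on the neighbour of C5. The two ends of the ring differ in this respect as drawn. C9 and C5 also share one neighbour, the nitrogen with its methyl group. All three groups stay on their atoms from the reactant to the product.

Energies are electronic, at B3LYP-D3(BJ)/def2-SVP in the gas phase, counted from the minimum at the reactant end of the path; how far a bond has come means the share made of its change in Wiberg bond order between the path's two ends.

The barrier comes to 46.1 kcal/mol, the reaction energy to +2.2 kcal/mol.

The saddle point in numbers: H9-H5 1.11 Å (bond order 0.40), H9-C9 1.49 Å (bond order 0.48) and C5-H5 1.51 Å (bond order 0.47).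

The 189 steps of its class, computed alike, have a median of 47% for how far the three forming and breaking bonds have come at the saddle point, and eight of ten lie between 45% and 55%; here it is 45% on the mean: this step lies at the lower edge of that span, within a point of its end.

Halved at the median of their reaction energies, +10.5 kcal/mol, these steps show a median of 45% at the saddle points of the less uphill half and of 48% in the other half: in this class the bonds have come less far at the saddle points of the less uphill steps; this step is of the less uphill half.

Three classes computed alike, in the order of their median reaction energies, each with that median and with the median of how far the bonds have come at its saddle points: a ring closure of an N-imidoyl nitrile imine to a 4H-1,2,4-triazole, 39 steps: -50.8 kcal/mol, 11%; a [3,3]-sigmatropic rearrangement of an allylic imidate to an amide (the Overman type), 221 steps: -20.4 kcal/mol, 44%; this step's class, 189 steps: +10.5 kcal/mol, 47%.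

Within 8 points of the median of this step's class: there lie eight of ten or more of its steps, and so much a next step of the class has to allow for; less far the less uphill that next step is.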